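Good morning, everyone. We begin at the reactant end of the path, where you have two molecules on the left of the arrow. They are the alkyne `C#CC1OCCO1` and the sulfenic acid `CSO`. Here is the whole step with its labels: `C1COC([C:1]#[CH:3])O1.C[S:9][OH:5]>>C[S@@:9](/[CH:3]=[CH:1]/C1OCCO1)=[O:5]`. As drawn, from left to right, this step is a syn addition of a sulfenic acid to an alkyne over five centres, giving the vinyl sulfoxide.

Read the labels with me, slowly. In the alkyne, C1 and C3 are the two carbons of the triple bond. C1 carries the ring, and C3 carries a hydrogen of its own. That ring has five atoms, two of them oxygen, and it is drawn alike on both sides of the arrow. In the sulfenic acid, S9 carries a methyl group and O5, and O5 carries H5. Now compare the right side of the arrow. There C1 carries the ring and the former H5, and C3 carries S9 and its own hydrogen. S9 keeps its methyl group and its link to O5. So you can read off three changes: C1-H5 forms, C3-S9 forms and O5-H5 breaks. C1-C3 is drawn triple on the left and double on the right, and S9-O5 goes from single to double. The five atoms to watch are C1, C3, S9, O5 and H5. Hold on to those labels, you will need them at each stop.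

Now we walk the path, and you need two conventions for that. The setting, unless another is named: electronic energy, B3LYP-D3(BJ)/def2-SVP, the gas phase, with a barrier measured from the complex of the two partners. By bond order is meant the Wiberg bond order in the IAO basis.

Where does the transition state lie? The transition state lies at 45% of the stretch of the path in which the bonds change. And how high does it stand? The calculation gives a barrier of 19.6 kcal/mol at B3LYP-D3(BJ)/def2-SVP in the gas phase, in electronic energy, above the complex of the two partners. The second figure to set beside it is a barrier of 20.5 kcal/mol at ωB97M-V/def2-TZVP//B3LYP-D3(BJ)/def2-SVP in the gas phase, in electronic energy, above the complex of the two partners. And how far have the three bonds come at that point? At the transition state the three forming and breaking bonds stand, on average, at 39% of their change in bond order; under 40% counts as early and over 60% as late, so it is early; the per cent of the stretch measures something else, the place on the way. The path runs in one stage.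

Now take C1-H5, C3-S9 and O5-H5 by their lengths and bond orders: the point at 50% of the stretch of the path in which the bonds change has an electronic energy at B3LYP-D3(BJ)/def2-SVP in the gas phase of 17.2 kcal/mol above the complex of the two partners, with 1.28 Å for C1-H5 (bond order 0.55), 2.29 Å for C3-S9 (0.53), 1.33 Å for O5-H5 (0.34). Stay with H5 and with S9 for the next point: the point at 99% of that stretch has an energy of -6.3 kcal/mol, with 1.10 Å for C1-H5 (bond order 0.86), 1.86 Å for C3-S9 (0.83), 1.91 Å for O5-H5 (0.06).

At 99% of that stretch the path is not yet at its end: the energy there lies 9.3 kcal/mol above the minimum at the product end of the path. For the step as a whole you get a reaction energy of -15.6 kcal/mol at B3LYP-D3(BJ)/def2-SVP in the gas phase, in electronic energy, between the minima at the two ends of the path. A basis as small as def2-SVP describes oxidised sulfur poorly. On the same geometries the more reliable ωB97M-V/def2-TZVP gives this step a reaction energy of -25.5 kcal/mol.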